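`O=[C:4]1[O:8][CH2:6][C@H:9]1OC(F)(F)F`

Start with the ring. The drawn ring has four atoms. C4 is the lactone carbonyl carbon, O8 links it to the methylene carbon C6, and C9 carries the trifluoromethoxy group and sits next to C4. The step as drawn is `O=[C:4]1[O:8][CH2:6][C@H:9]1OC(F)(F)F>>O=[C:4]=[O:8].FC(F)(F)O[CH:9]=[CH2:6]`. The step drawn here, read from left to right, is a loss of carbon dioxide from a beta-lactone ([2+2] cycloreversion to an alkene). Two bonds break, C9-C4 and C6-O8. C9-C6 rises to a double bond, and O8-C4 rises to a double bond.

The forecaster reasoned, mistakenly, that positive charge would gather on C9 as the ring came apart; in a beta-lactone it normally gathers on the carbon that loses the ring oxygen, here C6. On the forecaster's premise, the oxygen of the trifluoromethoxy group should ease that charge with its lone pairs. The trifluoromethyl group should weaken this help through its inductive pull. The forecaster therefore expected only a mild easing of the barrier next to the parent lactone. On the overall energy, the forecaster reasoned that opening the ring and making carbon dioxide would release energy. Trading two single bonds for the alkene should offset that gain only in part.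

Now for how high the climb is. For the energies here, unless something else is named, an energy here is an electronic energy at ωB97M-V/def2-TZVP on geometries from B3LYP-D3(BJ)/def2-SVP in the gas phase, and a barrier is counted from the reactant at its lowest located minimum. The calculation finds a barrier of 47.6 kcal/mol in electronic energy above the reactant at its lowest located minimum at ωB97M-V/def2-TZVP//B3LYP-D3(BJ)/def2-SVP in the gas phase. The blind forecast of 37.0 kcal/mol for the barrier in electronic energy above the reactant at its lowest located minimum at ωB97M-V/def2-TZVP//B3LYP-D3(BJ)/def2-SVP in the gas phase came out 10.6 kcal/mol too low.

The same saddle point can be quoted in other kinds of energy, and zero-point energy is the first to bring in. Next comes a barrier of 44.6 kcal/mol in electronic energy with zero-point energy above the reactant at its lowest located minimum at ωB97M-V/def2-TZVP//B3LYP-D3(BJ)/def2-SVP in the gas phase. Enthalpy is the following entry, and there I read a barrier of 44.9 kcal/mol in enthalpy above the reactant at its lowest located minimum at ωB97M-V/def2-TZVP//B3LYP-D3(BJ)/def2-SVP in the gas phase. Moving on, the harmonic treatment yields a barrier of 44.5 kcal/mol in free energy (harmonic, 1 atm) above the reactant at its lowest located minimum at ωB97M-V/def2-TZVP//B3LYP-D3(BJ)/def2-SVP in the gas phase. Handling the low modes differently yields a barrier of 44.5 kcal/mol in free energy (low modes after Grimme, 1 atm) above the reactant at its lowest located minimum at ωB97M-V/def2-TZVP//B3LYP-D3(BJ)/def2-SVP in the gas phase. The standard state of a free energy for dissolved molecules is the fixed reference concentration at which every species is taken to stand. With that reference in place, the figure is a barrier of 44.5 kcal/mol in free energy (low modes after Grimme, 1 M) above the reactant at its lowest located minimum at ωB97M-V/def2-TZVP//B3LYP-D3(BJ)/def2-SVP in the gas phase.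

The count can also start somewhere else, at the minimum that the path itself reaches on the reactant side. That count yields a barrier of 46.4 kcal/mol in electronic energy above the minimum at the reactant end of the path at ωB97M-V/def2-TZVP//B3LYP-D3(BJ)/def2-SVP in the gas phase.

Last comes where the step leads. The path closes with a reaction energy in electronic energy between the minima at the two ends of the path at B3LYP-D3(BJ)/def2-SVP in the gas phase that comes to -20.7 kcal/mol. Beside it stands a reaction energy in electronic energy between the minima at the two ends of the path at ωB97M-V/def2-TZVP//B3LYP-D3(BJ)/def2-SVP in the gas phase that comes to -19.2 kcal/mol. The third figure is a reaction energy in electronic energy between the separate, relaxed molecules of the two sides at ωB97M-V/def2-TZVP//B3LYP-D3(BJ)/def2-SVP in the gas phase that comes to -16.4 kcal/mol. The blind forecast of -20.0 kcal/mol for the reaction energy in electronic energy between the separate, relaxed molecules of the two sides at ωB97M-V/def2-TZVP//B3LYP-D3(BJ)/def2-SVP in the gas phase came out 3.6 kcal/mol too low.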